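Question: what happens along the path of `C[C:4]#[N+:3][O-:2].C[C@@H](Br)[CH:1]=[O:9]>>C[C@@H](Br)[C@H:1]1[O:2][N:3]=[C:4](C)[O:9]1`, from the reactant end to the product end, and how high is the barrier?

Answer: at the reactant end stand two separate molecules. One, `C[C:4]#[N+:3][O-:2]`, is a chain of four heavy atoms: a methyl carbon, then C4, then N3, then O2. C4 is triple-bonded to N3, N3 bears the formal positive charge, and O2 bears the formal negative charge. The other, `C[C@@H](Br)[CH:1]=[O:9]`, has C1 double-bonded to O9. C1 also carries a hydrogen and is joined to a carbon that bears a bromine atom, a methyl group and a hydrogen.

As drawn, from left to right, this step is a 1,3-dipolar cycloaddition of a nitrile oxide to a carbonyl group.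

C1 and O9 belong to one molecule and C4 and O2 to the other, so each new bond joins the two partners. Two bonds form, C4-O9 and O2-C1. O9-C1 drops to a single bond. C4-N3 is drawn as a triple bond on the left and as a double bond on the right. N3-O2 is drawn as a single bond on both sides, and the formal charges on N3 and O2 are gone in `C[C@@H](Br)[C@H:1]1[O:2][N:3]=[C:4](C)[O:9]1`, where C1, O2, N3, C4 and O9 make up a five-membered ring. The carbon that bears the bromine stays outside the ring, attached to C1, and the methyl group stays on C4. Every atom of the two reactants reappears in this one molecule.

What follows is electronic energy at B3LYP-D3(BJ)/def2-SVP in the gas phase wherever nothing else is named, with each barrier counted from the complex of the two partners. Also, the bond orders are of Wiberg's kind, in the IAO basis.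

The two atom pairs to watch are C4 with O9 and O2 with C1. In the calculation, at 4% of the stretch of the path in which the bonds change the electronic energy at B3LYP-D3(BJ)/def2-SVP in the gas phase is 6.4 kcal/mol above the complex of the two partners, with C4-O9 at 2.48 Å (bond order 0.03), O2-C1 at 2.39 Å (0.09).

Where does the transition state lie? The transition state comes at 45% of the stretch of the path in which the bonds change.

How high is the transition state? The climb comes out as a barrier of 15.8 kcal/mol in electronic energy above the complex of the two partners at B3LYP-D3(BJ)/def2-SVP in the gas phase. The companion figure is a barrier of 14.9 kcal/mol in electronic energy above the complex of the two partners at ωB97M-V/def2-TZVP//B3LYP-D3(BJ)/def2-SVP in the gas phase.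

How far have the bond changes come there? Judged by how far the bond changes have come at the transition state, 32% on average (under 40% early, over 60% late), the transition state is early; the per cent of the stretch says where it lies on the way, which is another measure.

The path runs in one stage.

Return to C4-O9 and O2-C1. Next, at 96% of the stretch of the path in which the bonds change the electronic energy at B3LYP-D3(BJ)/def2-SVP in the gas phase is 20.6 kcal/mol below the complex of the two partners, with C4-O9 at 1.43 Å (bond order 0.96), O2-C1 at 1.54 Å (0.87).

At 96% of that stretch the path is not yet at its end: the energy there lies 6.8 kcal/mol above the minimum at the product end of the path. The step has a reaction energy of -27.4 kcal/mol in electronic energy between the minima at the two ends of the path at B3LYP-D3(BJ)/def2-SVP in the gas phase. This step's reaction energy is better taken from ωB97M-V/def2-TZVP, which on the same geometries gives -36.5 kcal/mol.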